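`[CH2:9]=[S+:1][O-:3].c1coc([C:4]#[CH:7])n1`

Two bonds have to form, C9-C4 and O3-C7, and neither exists in the starting molecules. C9-S1 drops to a single bond and C4-C7 drops to a double bond. Five atoms end up in the new ring: C9, S1, O3, C7 and C4. For the hydrogen member the drawing reads `[CH2:9]=[S+:1][O-:3].c1coc([C:4]#[CH:7])n1>>c1coc([C:4]2=[CH:7][O:3][S:1][CH2:9]2)n1`. On the left side S1 carries a formal positive charge and O3 a formal negative one, and the product on the right is drawn with neither.

The second molecule, `[CH:7]#[C:4]c1ncco1`, is common to both reactions, with its ring on C4 and a hydrogen on C7. What differs is the other partner. The hydrogen member has `[CH2:9]=[S+:1][O-:3]`, with two hydrogens on C9. The cyanomethyl member has `N#CC[C:9](CC#N)=[S+:1][O-:3]`, with two cyanomethyl groups on C9. C9 is one end of the forming C9-C4 bond, and the change sits directly on that reacting atom.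

Nothing can be claimed yet. Does the change at C9 touch the barrier, and in which direction? Does it alter how far C9-C4 has come at the transition state? Does O3-C7, at the other end of the reacting atoms, register it? And where does each step end?

Any energy needs its terms settled: barriers are counted from the separated molecules; unless something else is named they are given in electronic energy, in the gas phase, at ωB97M-V/def2-TZVP//B3LYP-D3(BJ)/def2-SVP. What, then, does the pair of groups on C9 do to the barrier? In the calculation, going from the hydrogen member to the cyanomethyl member lowers the barrier in electronic energy above the separated molecules at ωB97M-V/def2-TZVP//B3LYP-D3(BJ)/def2-SVP in the gas phase by 1.2 kcal/mol, from 18.5 kcal/mol to 17.3 kcal/mol.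

A barrier is one number, and the sceptic wants to see the bonds at the saddle point as well. That takes a measure of bond change: the bond orders are of Wiberg's kind, in the IAO basis, at B3LYP-D3(BJ)/def2-SVP. The groups stand on C9. The bond to ask about next is C9-C4. How far has it come in each member? C9-C4 stands at 32% of its change in bond order at the transition state of the hydrogen member, and C9-C4 stands at 27% of its change in bond order at the transition state of the cyanomethyl member.

Then comes O3-C7, the bond that closes at the other end. Within each member, how does it stand against C9-C4? C9-C4 and O3-C7 are about equally far along at the transition state of the hydrogen member, and at the transition state of the cyanomethyl member, O3-C7 and C9-C4 are about equally far along. Now the two members side by side, over the forming bonds as a whole: the two members are about the same in the mean share of their change in bond order that the two forming bonds have made, the share of its change in bond order that O3-C7 has made and the synchronicity, all at the transition state.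

Where on the path does the saddle point stand? The transition state is early in both members.

Where does each step end, once the ring stands? The reaction energy in electronic energy between the separate, relaxed molecules of the two sides at ωB97M-V/def2-TZVP//B3LYP-D3(BJ)/def2-SVP in the gas phase for the cyanomethyl member, -61.5 kcal/mol, is lower than that for the hydrogen member, -58.6 kcal/mol.

One doubt remains: how far does the effect on the barrier hang on the method? As a last check, the barrier in electronic energy above the separated molecules at B3LYP-D3(BJ)/def2-SVP in the gas phase for the hydrogen member, 8.6 kcal/mol, is higher than that for the cyanomethyl member, 5.9 kcal/mol.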